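The ring of reacting atoms at the saddle point of `CC1(C)[CH:9]=[CH:6][CH:7]=[CH:8]1.NC(=O)[CH:1]=[CH2:5]>>CC1(C)[C@@H:9]2[CH:6]=[CH:7][C@H:8]1[C@H:1](C(N)=O)[CH2:5]2` has six members: C9, C6, C7, C8, C1 and C5. The step drawn here, read from left to right, is a Diels-Alder reaction. In the drawing, C9, C6, C7 and C8 form the diene unit, closed into a five-membered ring by a carbon with two methyl groups. C1 bears the carbamoyl group, and C5 is the methylene end of its partner. C9-C5 forms and C8-C1 forms. C6-C7 rises to a double bond, C9-C6 drops to a single bond, C7-C8 drops to a single bond and C5-C1 drops to a single bond. The saddle point is exo, with the carbamoyl group as the reference group, and that group's carbonyl is s-cis to the reacting C5-C1 double bond.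

What does the drawing leave open? A barrier belongs to a level, so the level has to be named. The saddle point and the minima on both sides were optimised at B3LYP-D3(BJ)/def2-SVP in gas phase, and every other level here is a single point on those geometries. How high is the barrier at the geometry's own level? What do the other levels give for this one saddle point? How large is the shift for each of them?

For what comes now, the level is B3LYP-D3(BJ)/def2-SVP in the gas phase, the energies are given in electronic energy and a barrier is counted from the separated molecules, unless something else is named. The calculation gives a 14.4 kcal/mol barrier at B3LYP-D3(BJ)/def2-SVP in the gas phase, in electronic energy, above the separated molecules. What remains once the dispersion term is taken off, with the basis set unchanged? That single point yields a 25.1 kcal/mol barrier at B3LYP/def2-SVP//B3LYP-D3(BJ)/def2-SVP in the gas phase, in electronic energy, above the separated molecules. And with the other basis set? This single point comes to a 24.9 kcal/mol barrier at B3LYP/6-31G(d)//B3LYP-D3(BJ)/def2-SVP in the gas phase, in electronic energy, above the separated molecules.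

Now the energy of the whole step, product against reactants. The optimised structures give a -26.9 kcal/mol reaction energy at B3LYP-D3(BJ)/def2-SVP in the gas phase, in electronic energy, between the separate, relaxed molecules of the two sides. The first single point returns a -16.5 kcal/mol reaction energy at B3LYP/def2-SVP//B3LYP-D3(BJ)/def2-SVP in the gas phase, in electronic energy, between the separate, relaxed molecules of the two sides. The second single point returns a -16.2 kcal/mol reaction energy at B3LYP/6-31G(d)//B3LYP-D3(BJ)/def2-SVP in the gas phase, in electronic energy, between the separate, relaxed molecules of the two sides.

That leaves the shifts in the barrier, and a sceptic wants each one stated apart. What does the dispersion term do? At B3LYP-D3(BJ)/def2-SVP, in electronic energy, the D3(BJ) dispersion term lowers the barrier, counted from the separated molecules, by 10.7 kcal/mol. And the level with the other basis set? With B3LYP-D3(BJ)/def2-SVP as the reference, B3LYP/6-31G(d)//B3LYP-D3(BJ)/def2-SVP gives a barrier, counted from the separated molecules, that is 10.5 kcal/mol higher, in electronic energy in the gas phase (this shift includes the effect of dropping the dispersion correction).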